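`C[Si](C)(C)OC[C@:8]1(F)[N:7]=[N:5]1`

The ring carbon C8 carries a fluorine atom and a methylene group, and that methylene group leads through an oxygen atom to a silicon atom bearing three methyl groups. The molecule is built around a three-membered ring of one carbon and two nitrogens, with a double bond between the two nitrogens. The step as drawn is `C[Si](C)(C)OC[C@:8]1(F)[N:7]=[N:5]1>>C[Si](C)(C)OC[C:8]F.[N:7]#[N:5]`.

The step drawn here, read from left to right, is a loss of dinitrogen from a diazirine to a carbene.

Which bonds have to go? C8-N7 breaks and C8-N5 breaks, and both of them belong to the ring. The two nitrogens leave as one molecule of dinitrogen, while C8 keeps its fluorine atom and its methylene group. The silyl ether end of the chain stands two bonds away from C8 and takes no part in the drawn change.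

How do the two ring bonds look at the start, and are they stretched alike at the saddle point? The reactant has a C8-N7 distance of 1.44 Å at the reactant end of the path and a C8-N5 distance of 1.43 Å. The saddle point shows lengths of 1.73 Å for C8-N7 and 2.01 Å for C8-N5 at the transition state.

What do the bonds themselves look like there? By bond order is meant the Wiberg bond order in the IAO basis, by charge the IAO charge, at B3LYP-D3(BJ)/def2-SVP. The calculation has C8-N7 with a bond order of 0.65 at the transition state, C8-N5 with a bond order of 0.53 and N7-N5 with a bond order of 2.38.

How much of the change in each carbon-nitrogen bond is done at this point? C8-N7 has made 33% of its change in bond order, and C8-N5 has made 45% of its change in bond order.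

Where, then, does the saddle point lie between reactant and products? On average the two breaking bonds stand at 39% of their change in bond order, and the transition state is early.

Is there an intermediate on the way? The path runs in one stage, with a synchronicity of 0.84 at the transition state.

What happens to the charge on the carbon that is losing both nitrogens? C8 holds a charge of 0.41 e on C8 at the reactant end of the path, and the saddle point has a charge of 0.20 e on C8 at the transition state.

How high is the climb to this saddle point? Read every energy as free energy (harmonic, 1 atm) at ωB97M-V/def2-TZVP on geometries from B3LYP-D3(BJ)/def2-SVP in the gas phase unless the sentence names something else, and every barrier as measured from the minimum at the reactant end of the path. The calculation gives a barrier of 32.3 kcal/mol above the minimum at the reactant end of the path, in free energy (harmonic, 1 atm) at ωB97M-V/def2-TZVP//B3LYP-D3(BJ)/def2-SVP in the gas phase.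

And where does the step end, once the carbene and dinitrogen have formed? The path closes with a -2.3 kcal/mol reaction energy between the minima at the two ends of the path, in free energy (harmonic, 1 atm) at ωB97M-V/def2-TZVP//B3LYP-D3(BJ)/def2-SVP in the gas phase.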